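`[CH:1]#[N+:2][NH-:8].C[C:5](C)=[CH2:7]`

I start from the bonds. C1-C5 forms. N8-C7 forms. Those are the two new bonds, and everything else is a change of order inside the partners.

The partners are `[CH:1]#[N+:2][NH-:8]` and `C[C:5](C)=[CH2:7]`. In the three-atom partner C1 is drawn with a triple bond to N2, N2 carries the positive formal charge, and N8 carries the negative one. In the alkene C5 bears two methyl groups and C7 is the methylene end. The product is `C[C:5]1(C)[CH:1]=[N:2][NH:8][CH2:7]1`.

I check the connectivity. C1 goes to the carbon with the two methyl groups. N8 goes to the methylene carbon. I walk round the product ring: C5, C1, N2, N8, C7, and back to C5. Five atoms. C1-N2 drops to a double bond. C5-C7 drops to a single bond. The formal charges on N2 and N8 are gone in the product as drawn.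

Now my questions. Where on the path does the transition state lie? How high is the barrier? Does the path run through in one go, or does it pause somewhere? How long are the two new bonds at the points I look at?

I need conventions before any number. On energies: unless something else is named, an energy here is an electronic energy at B3LYP-D3(BJ)/def2-SVP in the gas phase, and a barrier is counted from the complex of the two partners. On bonds: by bond order is meant the Wiberg bond order in the IAO basis.

I go to the reactant end of the path. I look at the two gaps, from C1 to C5 and from N8 to C7. In the calculation, at 4% of the stretch of the path in which the bonds change the electronic energy at B3LYP-D3(BJ)/def2-SVP in the gas phase is 9.8 kcal/mol above the complex of the two partners, with C1-C5 at 2.63 Å (bond order 0.06), N8-C7 at 2.65 Å (0.07).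

Next I want the top of the profile. As for its place, the transition state lies at 31% of the stretch of the path in which the bonds change. Judged by how far the bond changes have come, the transition state is early. The reacting atoms form a ring of five atoms there.

Then the height. The computed climb is a barrier of 14.4 kcal/mol in electronic energy above the complex of the two partners at B3LYP-D3(BJ)/def2-SVP in the gas phase. A second energy on the same geometry gives a barrier of 16.2 kcal/mol in electronic energy above the complex of the two partners at ωB97M-V/def2-TZVP//B3LYP-D3(BJ)/def2-SVP in the gas phase.

Is there any resting place on the way to the ring? As computed, the path runs in one stage.

Now I move past the top, toward the product end. I want the same two gaps again, and the energy with them. Each new bond also has its own midpoint to note. For the carbon-carbon bond, C1-C5 is half changed at 47% of the stretch of the path in which the bonds change. For the nitrogen-carbon bond, N8-C7 is half changed at 52% of that stretch.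

I pick a point that lies between these two marks and look at both distances and both bond orders there: at 51% of the stretch of the path in which the bonds change the electronic energy at B3LYP-D3(BJ)/def2-SVP in the gas phase is 8.7 kcal/mol above the complex of the two partners, with C1-C5 at 2.04 Å (bond order 0.54), N8-C7 at 2.23 Å (0.49).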